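Start with what sits around the reacting atoms in `C[C:2]#[N+:5][N-:10][C:1](C)=[C:3](C)[CH3:8]>>C/[CH:2]=[N:5]/[N:10]=[C:1](/C)[C:3](C)=[CH2:8]`: C2, the nitrile carbon, bears one methyl group, and C8 is a methyl carbon on C3, which bears a second methyl group.

As drawn, from left to right, this step is a [1,6] shift of hydrogen from a methyl group, cis to the dipole on the far carbon of the vinyl group, to the nitrile carbon of an N-vinyl nitrile imine, giving an azine.

This shift is one of two rival steps of this nitrile imine, and this calculation does not show it to beat the other, ring closure to a 4H-pyrazole.

The reactant has a formal plus charge on N5 and a formal minus charge on N10, and six heavy atoms run in a chain: C2, N5, N10, C1, C3, C8. C1 bears a methyl group of its own. H8 leaves C8 and passes to C2: the H8-C8 bond breaks and the H8-C2 bond forms. N5-C2, triple in the reactant, is a double bond in the product. C1-N10 rises to a double bond, C3-C1 drops to a single bond, and C8-C3 rises to a double bond, with C8 as a methylene end. The product carries no formal charges.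

Every barrier is taken from the reactant at its lowest located minimum; all barriers rest on electronic energies from B3LYP-D3(BJ)/def2-SVP; the geometries are those optimised in the gas phase, and a solvent model enters by single-point energies on them.

This step's barrier is 23.7 kcal/mol in the gas phase and 23.4 kcal/mol in a conductor-like polarizable continuum model of toluene; the shift with the change of medium is -0.3 kcal/mol.

Looking at all 99 counted steps of this class, the median shift of the barrier is -0.3 kcal/mol; eight of ten lie between -0.5 kcal/mol and -0.1 kcal/mol; this step belongs to those counted and lies within that span.

For a further step that belongs to this class, the barrier in the conductor-like model of toluene is estimated as the one in the gas phase less 0.3 kcal/mol, in most cases within 0.2 kcal/mol, the farthest that the span runs from its median; the margin is on the shift alone, not on how true the continuum model is; more than half of the median shift is margin here (0.2 kcal/mol of 0.3 kcal/mol): the direction carries to a further step, the size much less so.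

For the step at hand, 23.7 kcal/mol less 0.3 kcal/mol gives 23.4 kcal/mol, the very value computed in the conductor-like model of toluene, to the tenth; the barrier in the gas phase, left as it is, lies 0.3 kcal/mol from the value computed in the conductor-like model of toluene.

How often such an estimate holds was counted on some computed cases of the class; for further cases it may hold less often.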